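When `C=[N+](C)[N-]C(C)=O` meets `C#COC`, which way round does the triple bond go into the new ring?

Let us begin with what the two molecules offer, and write them with their labels: `CC(=O)[N-:2][N+:7](C)=[CH2:8]` and `CO[C:3]#[CH:6]`. In the molecule with the two nitrogens, C8 is a methylene end doubly bonded to N7, N7 bears a methyl group and a formal positive charge, and N2 bears an acetyl group and a formal negative charge. In the other molecule, C3 carries the methoxy group and C6 carries a hydrogen, with a triple bond between them. C8 and N2 have to bond to the two ends of that triple bond, and this can happen in two ways.

On the path called substituted carbon at carbon, C8-C3 forms and N2-C6 forms, giving `CO[C:3]1=[CH:6][N:2](C(C)=O)[N:7](C)[CH2:8]1`. Read round its ring, the atoms run C3, C6, N2, N7, C8. On the path called substituted carbon at nitrogen, the pairing is crossed: C8-C6 forms and N2-C3 forms, giving `CO[C:3]1=[CH:6][CH2:8][N:7](C)[N:2]1C(C)=O`. Read round this ring, the atoms run C3, C6, C8, N7, N2. On both paths two bonds form, C8-N7 drops to a single bond and C3-C6 drops to a double bond. Both drawn products are five-membered rings. The difference lies in which end of the triple bond meets C8.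

So three things are open. How far has each new bond come at its transition state? How high is each barrier? And what differs between the two transition states?

To follow the bonds and the atoms we need two measures. By bond order is meant the Wiberg bond order in the IAO basis, by charge the IAO charge, at B3LYP-D3(BJ)/def2-SVP.

Start with the saddle point that joins C8 to C3: C8-C3 stands at 27% of its change in bond order at the transition state of the substituted carbon at carbon path, and N2-C6 stands at 18% of its change in bond order. Now the crossed pairing: C8-C6 stands at 32% of its change in bond order at the transition state of the substituted carbon at nitrogen path, and N2-C3 stands at 15% of its change in bond order. Within this crossed pair of new bonds, at the transition state of the substituted carbon at nitrogen path, C8-C6 is further along than N2-C3. And where along each path does the saddle point stand? The transition state is early in both paths.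

Now the heights. For everything that comes next, barriers are counted from the separated molecules; unless something else is named they are given in electronic energy, in the gas phase, at ωB97M-V/def2-TZVP//B3LYP-D3(BJ)/def2-SVP. Setting the two paths side by side, from the substituted carbon at carbon path to the substituted carbon at nitrogen path the barrier in electronic energy above the separated molecules at ωB97M-V/def2-TZVP//B3LYP-D3(BJ)/def2-SVP in the gas phase goes down by 3.0 kcal/mol, from 13.1 kcal/mol to 10.1 kcal/mol. Returning to your question of which way round, the substituted carbon at nitrogen path is favoured over the substituted carbon at carbon path, of the paths computed. A second pair of barriers comes from the geometry calculation itself, where the barrier in electronic energy above the separated molecules at B3LYP-D3(BJ)/def2-SVP in the gas phase on the substituted carbon at carbon path, 8.2 kcal/mol, is higher than that on the substituted carbon at nitrogen path, 5.3 kcal/mol. And how do the two ring products compare with the starting molecules? The reaction energy in electronic energy between the separate, relaxed molecules of the two sides at ωB97M-V/def2-TZVP//B3LYP-D3(BJ)/def2-SVP in the gas phase on the substituted carbon at carbon path, -70.9 kcal/mol, and that on the substituted carbon at nitrogen path, -70.4 kcal/mol, are about the same.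

What, then, differs between the two transition states? Look at the atoms where the new bonds are forming. At N2, the charge on N2 at the transition state of the substituted carbon at nitrogen path, -0.39 e, is more negative than that at the transition state of the substituted carbon at carbon path, -0.32 e. At the methoxy-bearing carbon and its neighbour, the calculation has 0.10 e on C3 at the transition state of the substituted carbon at carbon path and -0.29 e on C6. The rival saddle point has 0.21 e on C3 at the transition state of the substituted carbon at nitrogen path and -0.33 e on C6. At the methylene end, the charge on C8 at the transition state of the substituted carbon at nitrogen path, -0.11 e, is more positive than that at the transition state of the substituted carbon at carbon path, -0.16 e.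

Does the charge on C8 at the transition state go along with the barrier here?

In this pair the lower barrier in electronic energy above the separated molecules at ωB97M-V/def2-TZVP//B3LYP-D3(BJ)/def2-SVP in the gas phase goes with the less negative charge on C8 at the transition state.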